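Two bonds have to form and two have to break in `O=[S:3]1CCC1.FC(F)(F)[C:7](=[O:2])[O:8][OH:5]>>O=[S:3]1(=[O:5])CCC1.FC(F)(F)[C:7]([OH:2])=[O:8]`: S3-O5 and H5-O2 form, while O5-H5 and O5-O8 break. As drawn, from left to right, this step is an oxidation of a sulfoxide to a sulfone by a peracid. The barrier is computed for the neutral sulfoxide and the neutral peracid in the gas phase, so it gives no rate, and this step alone does not show how a sulfoxide compares with its sulfide.

On the left of the arrow, the sulfoxide is a four-membered ring of one sulfur and three carbons. In the peracid, C7 carries the trifluoromethyl group, a double bond to O2 and a single bond to O8; O8 is joined to O5, and O5 carries H5. On the right of the arrow, S3 keeps its ring and its oxygen and has O5 as a second oxygen, the former H5 stands on O2, and the double bond at C7 goes to O8. So O8-C7 rises to a double bond and C7-O2 drops to a single bond. O5 changes all its partners: it holds O8 and H5 on the left and S3 alone on the right. The ring carbons and the trifluoromethyl group keep all their bonds as drawn. What is open is how high the path climbs, where on it the transition state lies, and in what sequence the four bonds change.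

The atoms to watch are S3, O5, O8, H5 and O2. What follows is electronic energy at B3LYP-D3(BJ)/def2-SVP in the gas phase, with each barrier counted from the complex of the two partners, wherever nothing else is named. Bond orders are Wiberg bond orders in the IAO basis. With the eye on S3 and O5, the point at 1% of the stretch of the path in which the bonds change has an electronic energy at B3LYP-D3(BJ)/def2-SVP in the gas phase of 5.5 kcal/mol above the complex of the two partners, with 2.45 Å for S3-O5 (bond order 0.09), 1.85 Å for H5-O2 (0.07), 0.99 Å for O5-H5 (0.77), 1.48 Å for O5-O8 (0.87).

Where does the transition state lie? The transition state is reached at 30% of the stretch of the path in which the bonds change. The climb to that point comes out as an 8.9 kcal/mol barrier at B3LYP-D3(BJ)/def2-SVP in the gas phase, in electronic energy, above the complex of the two partners. Beside it stands a 16.7 kcal/mol barrier at ωB97M-V/def2-TZVP//B3LYP-D3(BJ)/def2-SVP in the gas phase, in electronic energy, above the complex of the two partners.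

How far have the four bonds come there? The four forming and breaking bonds have made 20% of their change in bond order at the transition state, on average: by that measure (under 40% early, over 60% late) it is early; where it lies on the way, in per cent of the stretch, is another measure. And which has come further at that point, the breaking O5-O8 or the forming S3-O5? At the transition state, O5-O8 is further along than S3-O5.

Do the bonds change together or one after the other? Along the path O5-O8 changes before S3-O5, and along the path S3-O5 changes before H5-O2. For the two bonds of H5, along the path H5-O2 and O5-H5 change together. Along the path the bonds change in one stage.

Returning to S3, O5 and O8, the point at 52% of the stretch of the path in which the bonds change has an electronic energy at B3LYP-D3(BJ)/def2-SVP in the gas phase of 6.0 kcal/mol above the complex of the two partners, with 1.95 Å for S3-O5 (bond order 0.51), 1.76 Å for H5-O2 (0.13), 1.01 Å for O5-H5 (0.73), 1.99 Å for O5-O8 (0.30). The point at 52% of that stretch is not the path's end: its energy stands 72.5 kcal/mol above the minimum at the product end of the path. The calculation gives a -66.5 kcal/mol reaction energy at B3LYP-D3(BJ)/def2-SVP in the gas phase, in electronic energy, between the minima at the two ends of the path. A basis as small as def2-SVP describes oxidised sulfur poorly. For steps of this kind the more reliable ωB97M-V/def2-TZVP puts the reaction energy about 14 kcal/mol lower than B3LYP-D3(BJ)/def2-SVP does, which would make it about -80 kcal/mol for this step.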